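Groups on and next to the reacting atoms, read off the left side of this: `C[Se@:8](=[O:9])[CH2:1][CH2:6]c1ccccc1F>>C[Se:8][OH:9].Fc1ccccc1[CH:6]=[CH2:1]`. The step drawn here, read from left to right, is a selenoxide syn elimination.

Se8 bears three groups: a methyl group, the doubly bonded oxygen O9, and the methylene carbon C1. Its configuration is drawn as defined, and no formal charge is written anywhere. C1 bears two hydrogens and is joined to C6, giving a two-carbon chain between selenium and the benzene ring. C6 is a methylene carbon too: one of its hydrogens is H6, the other remains on C6, and its remaining bond goes to the ring. That ring has a fluorine on the carbon right next to the one joined to C6. One molecule stands on the left, and the oxygen that receives H6 is the one already on Se8.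

Five bonds change in the same step. The H6-C6 bond breaks and the H6-O9 bond forms. The C1-Se8 bond breaks, which separates the selenium part from the carbon chain. Se8-O9 drops to a single bond, and C6-C1 rises to a double bond. At the saddle point the reacting atoms form a ring of five: Se8, O9, H6, C6 and C1. The methyl group, the benzene ring and its fluorine carry no changed bond.

Two molecules stand on the right. One has the new carbon-carbon double bond, with C6 bearing the fluorinated ring and one hydrogen, and C1 bearing two hydrogens. In the other, Se8 bears just the methyl group and O9, and O9 bears the former H6.

Both barriers count from the reactant at its lowest located minimum, at B3LYP-D3(BJ)/def2-SVP in the gas phase, with geometries and harmonic frequencies of that level; in this class one molecule passes through the saddle point. The energy that vibrations keep at absolute zero, the zero-point energy, differs between starting point and saddle point: that difference is added. 18.1 kcal/mol in electronic energy, 14.4 kcal/mol with zero-point energy: a correction of -3.7 kcal/mol. Four in five of 69 counted reactions of the class show a correction from -3.9 kcal/mol to -3.3 kcal/mol, median -3.6 kcal/mol. Taking 3.6 kcal/mol off the electronic barrier of each of these reactions gave the one with zero-point energy to within 0.3 kcal/mol in at least four cases in five: the margin to keep. 18.1 kcal/mol less 3.6 kcal/mol leaves 14.5 kcal/mol; computed: 14.4 kcal/mol; the gap, 0.1 kcal/mol, lies inside the margin.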